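Start with what the forecaster could see: the structures, the bonds that change, the level, the medium and what was asked. It saw no number of the calculation. So put yourself in its place and read the step as drawn: `O=[c:8]1[o:9][c:1](-c2ccc(-c3ccoc3)o2)[n:7][s:3]1>>O=[C:8]=[O:9].c1cc(-c2ccc([C:1]#[N+:7][S-:3])o2)co1`

As drawn, from left to right, this step is a loss of carbon dioxide from a 1,3,4-oxathiazol-2-one to a nitrile sulfide.

What do you have on the left? A five-membered ring that carries a furan, and that furan bears a second furan. C1 holds the substituent and is bonded to O9 and N7. N7 is joined to S3, and C8 is the carbonyl carbon between S3 and O9. Two ring bonds break, C1-O9 and S3-C8, and the pieces that leave are carbon dioxide and the nitrile sulfide on the furan.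

How hard should that be? The forecaster reasoned that a ring like this would fragment only on sustained heating. It thought the electron-donating bifuryl group would lower the barrier slightly.

Where should the saddle point lie? The forecaster reasoned that the nitrile sulfide would be a high-energy dipole. It concluded that the transition state would be central.

And the two breaking bonds? The forecaster reasoned that C1-O9 would be the weaker partner, and it thought the furyl system would stabilise positive character building at C1. It pictured S3-C8 as a softer bond that would stretch by a smaller fraction. It expected S3-C8 to end up the longer of the two at the transition state.

Now go to the energies. What follows is free energy (harmonic, 1 M) at M06-2X/def2-TZVP on geometries from B3LYP-D3(BJ)/def2-SVP in the gas phase wherever nothing else is named, with each barrier counted from the minimum at the reactant end of the path.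

How high is the climb? The calculation gives a barrier of 38.0 kcal/mol in free energy (harmonic, 1 M) above the minimum at the reactant end of the path at M06-2X/def2-TZVP//B3LYP-D3(BJ)/def2-SVP in the gas phase. The blind forecast of 32.0 kcal/mol for the barrier in free energy (harmonic, 1 M) above the minimum at the reactant end of the path at M06-2X/def2-TZVP//B3LYP-D3(BJ)/def2-SVP in the gas phase was 6.0 kcal/mol too low.

Where do the two ends of the path stand relative to each other? The step carries a 7.4 kcal/mol reaction energy in free energy (harmonic, 1 M) between the minima at the two ends of the path at M06-2X/def2-TZVP//B3LYP-D3(BJ)/def2-SVP in the gas phase. And the route between them? The path runs in one stage.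

Next, the geometry. The ring starts out with C1-O9 measuring 1.37 Å at the reactant end of the path and S3-C8 measuring 1.79 Å.

Take the carbon-oxygen bond at the saddle point, where the optimised structure has C1-O9 measuring 2.04 Å at the transition state. The forecast of 1.98 Å for C1-O9 was 0.06 Å too short, which counts as a hit.

The sulfur-carbon bond comes in with S3-C8 measuring 2.17 Å. The forecast of 2.12 Å for S3-C8 was 0.05 Å too short, which counts as a hit.

Lengths are one measure, and electrons are another. Bond orders are Wiberg bond orders in the IAO basis and charges are IAO charges, at B3LYP-D3(BJ)/def2-SVP.

Follow the sulfur along the path: S3 goes from a charge of 0.35 e on S3 at the reactant end of the path to a charge of 0.12 e on S3 at the transition state.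

What do the bonds around the ring look like at that point? You find a C1-N7 bond order of 2.18 and a C8-O9 bond order of 1.53.

And the two that break? There the structure has a C1-O9 bond order of 0.28 and an S3-C8 bond order of 0.54.

How far does that take them? C1-O9 has covered 73% of the way to its product bond order, and S3-C8 has covered 48% of the way to its product bond order. The two breaking bonds have made 60% of their change in bond order on average.

The blind forecast that the transition state would be central does not hold: the saddle point is late.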